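How high is the barrier when one piperidine ring of this molecule gives up its resting shape? The case is this structure: `C1(CCOCC1)N1C[C@H]([N:7](C1=O)[CH:6]1[CH2:4][CH2:5][N:2](C2(CCN(CC2)C(=O)c2c(ncnc2C)C)C)[CH2:3][CH2:1]1)c1ccccc1`. The motion is a piperidine ring moving out of its chair. The ring in question runs N2-C3-C1-C6-C4-C5 and closes back on N2. The energies and coordinates were computed with a neural network potential, OrbMol v2. N2 bears the fully substituted carbon of a second piperidine ring, a carbon that also holds a methyl group, and the nitrogen of that second ring carries a carbonyl joined to a pyrimidine with methyl groups. C6 bears N7, a nitrogen of a cyclic urea whose neighbouring ring carbon holds a phenyl group and whose other nitrogen holds a tetrahydropyran ring. N7 on C6 is equatorial in the starting chair.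

Seeing both large substituents pointing outward from a relaxed chair, the forecaster judged that the motion relieved no major axial strain and that the chair was clearly favoured. The route to a boat or twist-boat had to pass a half-chair-like region, with torsions around C1-C3 or C4-C5 forced towards eclipsing, and an all-carbon ring of the same size supplied the baseline. Nitrogen in place of one carbon seemed to soften those torsions a little, through shorter carbon-nitrogen bonds and a lone pair on N2 in place of a hydrogen. Against that, the crowded substituent on N2 was thought to resist flattening at that nitrogen (mistakenly, as a bulky group favours a flatter amine nitrogen) and to brush the hydrogens on C3 and C5 as the ring twisted, adding a little to the cost. The urea on C6 was taken to stay pseudo-equatorial and to rotate out of trouble, while some folding in the gas phase promised a little attractive contact between the substituents and a modest gain for the twist form. These effects appeared roughly to cancel, and the forecaster settled on a barrier and a twist-boat energy at about the all-carbon values.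

The zero is the starting minimum, in gas-phase electronic energy, if nothing else is said. The calculation yields a barrier of 5.9 kcal/mol in electronic energy. The barrier is that of one initial conformer. The guess of 10.5 kcal/mol for the barrier in electronic energy lay 4.6 kcal/mol too high. Vibrational terms yield a free energy barrier of 6.8 kcal/mol at 298 K (low modes after Grimme). The potential was trained to match ωB97M-V in def2-TZVPD. Counted from the start, the final form is 3.1 kcal/mol higher in electronic energy. The guess for end minus start in electronic energy, 5.5 kcal/mol, came out 2.4 kcal/mol too high. In free energy at 298 K the end lies at 3.7 kcal/mol against the start. The final form faces a return barrier of 2.8 kcal/mol in electronic energy. A chair lies at the start and a boat-like form at the end. The ring's puckering amplitude is 0.59 Å in the chair, 0.61 Å at the saddle point and 0.71 Å in the boat-like form. The sum of the three bond angles at N2 goes from about 345° in the chair to 341° at the saddle point and to about 345° in the boat-like form. The inverted chair lies beyond this step and was not computed.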